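We begin with the groups around the reacting atoms in `C[CH2:4][OH:8].C[C@@H](Cl)[CH:3]=[O:6]>>C[CH:4]=[O:8].C[C@@H](Cl)[CH2:3][OH:6]`. C4 carries a methyl group, the oxygen O8 and the hydrogen H4, and H8 sits on O8. C3 is a carbonyl carbon, double-bonded to O6, and next to it stands a carbon with a chlorine, a methyl group and a hydrogen. Across the arrow, H4-C3 and H8-O6 form; H4-C4 and O8-H8 break. C4-O8 rises to a double bond and C3-O6 drops to a single bond.

The step drawn here, read from left to right, is an uncatalysed transfer of two hydrogens from an alcohol to a carbonyl group.

From the structures one would expect both hydrogens to move through a single saddle point, in one stage. The forecaster reasoned that H4 would travel with hydride character. It argued that this transfer would be the costly part, with no acid on O6 and no solvent to help. The forecaster thought that the chlorine near C3 should make C3 a better hydride acceptor and trim the barrier. The methyl group on C4 was thought to make a slightly better hydride source. As H4 approached C3, negative charge should build on O6, and only then should O6 pull H8 away from O8. The forecaster concluded that H4-C3 would change before H8-O6. It judged the step close to thermoneutral, so the transition state should be central.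

Before we put numbers on the board, we agree on two conventions. Unless the sentence names something else, read every energy as electronic energy at B3LYP-D3(BJ)/def2-SVP in the gas phase and every barrier as measured from the complex of the two partners. Bond orders are Wiberg bond orders in the IAO basis.

Let us put a finger on H4 and H8, each between its two partners: once 4% of the stretch of the path in which the bonds change lies behind, the electronic energy at B3LYP-D3(BJ)/def2-SVP in the gas phase has come to 9.3 kcal/mol above the complex of the two partners; H4-C3 measures 1.89 Å (bond order 0.06), H8-O6 measures 1.71 Å (0.08), H4-C4 measures 1.11 Å (0.87), O8-H8 measures 0.97 Å (0.79).

We stay on H4 and H8 for the next point: once 51% of that stretch lies behind, the energy has come to 26.9 kcal/mol; H4-C3 measures 1.34 Å (bond order 0.44), H8-O6 measures 1.27 Å (0.35), H4-C4 measures 1.33 Å (0.48), O8-H8 measures 1.12 Å (0.52).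

The path goes on beyond the point at 51% of that stretch: the energy there is still 30.7 kcal/mol above the minimum at the product end of the path. The step comes with a reaction energy of -3.8 kcal/mol in electronic energy between the minima at the two ends of the path at B3LYP-D3(BJ)/def2-SVP in the gas phase.

Where does the transition state lie? The transition state is reached at 53% of the stretch of the path in which the bonds change.

How high does the path climb there? The calculation gives a 31.0 kcal/mol barrier in electronic energy above the complex of the two partners at ωB97M-V/def2-TZVP//B3LYP-D3(BJ)/def2-SVP in the gas phase. On the path itself we have a 27.1 kcal/mol barrier in electronic energy above the complex of the two partners at B3LYP-D3(BJ)/def2-SVP in the gas phase. The blind forecast of 36.0 kcal/mol for the barrier in electronic energy above the complex of the two partners at B3LYP-D3(BJ)/def2-SVP in the gas phase proved 8.9 kcal/mol too high.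

As to the position of that saddle point, the blind forecast that the transition state would be central holds: the four forming and breaking bonds have made 50% of their change in bond order at the transition state, on average: by that measure (under 40% early, over 60% late) it is central; where it lies on the way, in per cent of the stretch, is another measure.

Do the bonds change together or one after the other? The blind forecast that H4-C3 would change before H8-O6 along the path stays open: the calculation does not settle it. On the stretch itself, H4-C3 has made half of its change by 52% of the stretch of the path in which the bonds change, and H8-O6 has made half of its change by 54% of that stretch.

What of the shape of the path? The blind forecast that the path would run in one stage holds: the path has a single stage.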